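`[CH:5]#[N+:6][CH2-:9].C[C:1](C=O)=[CH2:7]>>C[C@@:1]1(C=O)[CH:5]=[N:6][CH2:9][CH2:7]1`

`[CH:5]#[N+:6][CH2-:9].C[C:1](C(F)(F)F)=[CH2:7]>>C[C@:1]1(C(F)(F)F)[CH:5]=[N:6][CH2:9][CH2:7]1`

The two reactions shown share their class: either one, taken from left to right as drawn, is a 1,3-dipolar cycloaddition of a nitrile ylide to an alkene.

One group is changed between these two drawings: the formyl member carries a formyl group on C1, and the trifluoromethyl member carries a trifluoromethyl group there. On the left-hand side of each reaction stand two separate molecules. One is the nitrile ylide: N6 in the middle with a plus charge, the end carbon C9 with a minus charge, and the end carbon C5 on the triple bond. The other is an alkene: C1, which holds a methyl group and the changed group, is double-bonded to the terminal methylene carbon C7.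

On the right-hand side of each reaction stands one uncharged molecule with a five-membered ring that contains one nitrogen. The ring runs C1, C5, N6, C9, C7. It has two bonds that the left-hand side lacks: C5-C1 forms, and C9-C7 forms. C1-C7 drops to a single bond, and the triple bond of the ylide is a carbon-nitrogen double bond in the ring. No link between two atoms is lost outright. The changed group sits directly on C1, an atom whose bonds change: on the left-hand side this is an alkene carbon, on the right-hand side a ring carbon joined to C5 and C7.

Lower means further towards the negative; at 1.0 kcal/mol or less apart, two reaction energies are too close to call; structures are not part of the comparison: reactants and products are those optimised at B3LYP-D3(BJ)/def2-SVP for both levels; both reaction energies are defined alike: the difference between the separate, relaxed molecules of the two sides, with the left-hand side subtracted; gas phase and electronic energy are common to the four reaction energies.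

The formyl member has a reaction energy of -64.5 kcal/mol at B3LYP-D3(BJ)/def2-SVP, the trifluoromethyl member one of -70.9 kcal/mol: the trifluoromethyl member is lower in reaction energy by 6.4 kcal/mol.

At ωB97M-V/def2-TZVP the reaction energy of the formyl member is -71.4 kcal/mol and that of the trifluoromethyl member -76.9 kcal/mol; the trifluoromethyl member's reaction energy is the lower of the two, by 5.5 kcal/mol.

On paper, the trifluoromethyl member's reaction forwards and the formyl member's backwards add up to an exchange, whose energy is the trifluoromethyl member's reaction energy less the formyl member's.

From B3LYP-D3(BJ)/def2-SVP to ωB97M-V/def2-TZVP, -6.9 kcal/mol is the shift of the formyl member's reaction energy and -6.0 kcal/mol that of the trifluoromethyl member's; the difference reads -6.4 kcal/mol at B3LYP-D3(BJ)/def2-SVP and -5.5 kcal/mol at ωB97M-V/def2-TZVP and so changes by 0.9 kcal/mol.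

Within the class (149 counted pairs from 176 reactions), signs aside, the median is 6.7 kcal/mol for a reaction energy's shift and 0.5 kcal/mol for a difference's change, and 1.1 kcal/mol bounds the change in eight pairs out of ten; a lower member can be named at B3LYP-D3(BJ)/def2-SVP in 115 pairs: at ωB97M-V/def2-TZVP the same member is lower in 108, the other in none, and the call is too close in 7; this pair is part of that count.

Given a further pair from this class, the difference at B3LYP-D3(BJ)/def2-SVP serves as the estimate at ωB97M-V/def2-TZVP, to within 1.1 kcal/mol eight times out of ten; the ranking is kept in 108 of 115 ranked pairs; the 0.5 kcal/mol of a difference compares with 6.7 kcal/mol for a reaction energy on its own: at least double; whether either level is right in itself, these counts do not say.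

In this pair the difference changes by 0.9 kcal/mol, within the rule's 1.1 kcal/mol; and the trifluoromethyl member keeps the lower reaction energy from B3LYP-D3(BJ)/def2-SVP to ωB97M-V/def2-TZVP.

How often such an estimate holds was counted on some computed cases of the class; for further cases it may hold less often.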